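`CC(=O)[C:3]1=[CH:10]CCCC1.FC(F)(F)[C:5](=[O:1])[O:4][OH:9]`

An acetyl group sits on C3, one end of the double bond C3-C10, and C10 bears a single hydrogen. In the other partner O9 is the hydroxyl oxygen, joined to O4, and O4 is bound to C5, which also carries the carbonyl oxygen O1 and a trifluoromethyl group. Drawn in full, the reaction is `CC(=O)[C:3]1=[CH:10]CCCC1.FC(F)(F)[C:5](=[O:1])[O:4][OH:9]>>CC(=O)[C@:3]12CCCC[C@H:10]1[O:9]2.FC(F)(F)[C:5]([OH:1])=[O:4]`. C3-O9, C10-O9 and H9-O1 form, O9-O4 and O9-H9 break, C3-C10 drops to a single bond, O4-C5 rises to a double bond and C5-O1 drops to a single bond. The step drawn here, read from left to right, is an epoxidation of an alkene by a peracid (the Prilezhaev reaction).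

The forecaster reasoned that the trifluoromethyl group would make the peracid strongly electrophilic and its departing fragment a very good leaving group, which should lower the barrier. It thought that the acetyl group on C3 would pull the other way and weaken the push of the double bond toward O9. The two ring alkyl substituents were expected to compensate in part. The forecaster concluded that the barrier would lie below that of an unactivated peracid with a plain alkene. The forecaster argued that trading a weak oxygen-oxygen bond for two strong carbon-oxygen bonds and forming a normal carboxylic acid would make the step strongly downhill. It expected the lost conjugation between ketone and alkene and the three-membered ring to cost part of that, and it judged that the net would stay deeply exothermic.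

Here the level is ωB97M-V/def2-TZVP//B3LYP-D3(BJ)/def2-SVP in the gas phase, energies are told in electronic energy and a barrier is measured from the separated molecules, save where something else is named. The climb to the saddle point comes out as a 15.8 kcal/mol barrier at ωB97M-V/def2-TZVP//B3LYP-D3(BJ)/def2-SVP in the gas phase, in electronic energy, above the separated molecules. On the height of that climb, the blind forecast of 12.0 kcal/mol for the barrier in electronic energy above the separated molecules at ωB97M-V/def2-TZVP//B3LYP-D3(BJ)/def2-SVP in the gas phase came out 3.8 kcal/mol too low.

The next term in the series yields a 15.7 kcal/mol barrier at ωB97M-V/def2-TZVP//B3LYP-D3(BJ)/def2-SVP in the gas phase, in electronic energy with zero-point energy, above the separated molecules. After it stands a 15.8 kcal/mol barrier at ωB97M-V/def2-TZVP//B3LYP-D3(BJ)/def2-SVP in the gas phase, in enthalpy, above the separated molecules. Passing to free energy gives a 27.5 kcal/mol barrier at ωB97M-V/def2-TZVP//B3LYP-D3(BJ)/def2-SVP in the gas phase, in free energy (harmonic, 1 atm), above the separated molecules. The treatment of low modes after Grimme places each vibration's entropy between that of a harmonic oscillator and that of a free rotor, closer to the rotor the softer the vibration, while zero-point energy and enthalpy stay harmonic. With that treatment the calculation has a 29.1 kcal/mol barrier at ωB97M-V/def2-TZVP//B3LYP-D3(BJ)/def2-SVP in the gas phase, in free energy (low modes after Grimme, 1 atm), above the separated molecules. The standard state is the last term, with a 25.6 kcal/mol barrier at ωB97M-V/def2-TZVP//B3LYP-D3(BJ)/def2-SVP in the gas phase, in free energy (harmonic, 1 M), above the separated molecules. Its counterpart with treated low modes is a 27.2 kcal/mol barrier at ωB97M-V/def2-TZVP//B3LYP-D3(BJ)/def2-SVP in the gas phase, in free energy (low modes after Grimme, 1 M), above the separated molecules.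

The count may also begin at the complex that the two partners form. From that zero the climb is a 21.2 kcal/mol barrier at ωB97M-V/def2-TZVP//B3LYP-D3(BJ)/def2-SVP in the gas phase, in electronic energy, above the complex of the two partners. Its free-energy counterpart is a 21.7 kcal/mol barrier at ωB97M-V/def2-TZVP//B3LYP-D3(BJ)/def2-SVP in the gas phase, in free energy (low modes after Grimme, 1 M), above the complex of the two partners. Counted from the complex of the two partners the barrier in electronic energy at B3LYP-D3(BJ)/def2-SVP in the gas phase is 8.3 kcal/mol higher than counted from the separated molecules. The depth of the complex is no sharp number here: in a double-zeta basis close partners borrow each other's basis functions, and that lowers both the complex and the transition state by a few kcal/mol against the separated molecules.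

The step ends at a -59.0 kcal/mol reaction energy at B3LYP-D3(BJ)/def2-SVP in the gas phase, in electronic energy, between the minima at the two ends of the path. It also shows a -59.7 kcal/mol reaction energy at ωB97M-V/def2-TZVP//B3LYP-D3(BJ)/def2-SVP in the gas phase, in electronic energy, between the minima at the two ends of the path. It further shows a -53.9 kcal/mol reaction energy at ωB97M-V/def2-TZVP//B3LYP-D3(BJ)/def2-SVP in the gas phase, in electronic energy, between the separate, relaxed molecules of the two sides. The blind forecast of -62.0 kcal/mol for the reaction energy in electronic energy between the separate, relaxed molecules of the two sides at ωB97M-V/def2-TZVP//B3LYP-D3(BJ)/def2-SVP in the gas phase came out 8.1 kcal/mol too low.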